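Two bonds have to be broken in `CCCc1ccc(-[n:6]2[n:5][n:1][c:9](C)[n:4]2)cc1>>CCCc1ccc([N-:6][N+:4]#[C:9]C)cc1.[N:5]#[N:1]`: C9-N1 and N6-N5, both of them bonds of the five-membered ring on the left, while the ring bonds C9-N4 and N5-N1 remain in place. The step drawn here, read from left to right, is a loss of dinitrogen from a 2,5-disubstituted tetrazole to a nitrile imine. The reactant is one neutral molecule, and its ring, read round from the substituted nitrogen, runs N6, N5, N1, C9, N4 and closes back onto N6: four nitrogen atoms and one carbon atom. N6 bears the aryl group, a benzene ring with a propyl chain para to the attachment point. C9 bears a methyl group. N5, N1 and N4 bear no substituent, and each of them is bonded only to its two ring neighbours. C9 has N1 and N4 as ring neighbours, and N6 has N5 and N4. Each of these two atoms loses one neighbour and keeps the other: C9 is parted from N1, N6 from N5, and both stay bonded to N4. N5 and N1 make up a two-atom fragment cut out of the ring. No atom pair that is apart on the left is joined on the right, and no new ring appears. The products are dinitrogen, with N5-N1 drawn as a triple bond, and an open chain. In the chain, C9-N4 is drawn as a triple bond; N4 bears a formal positive charge, N6 bears a formal negative charge and the aryl group, and C9 bears the methyl group. In this class one molecule passes through the saddle point; level, geometries and harmonic frequencies: B3LYP-D3(BJ)/def2-SVP; an ideal gas, 298.15 K, 1 atm; barriers count from the minimum at the reactant end of the path. From electronic to Gibbs free energy a barrier adds three changes: zero-point energy, thermal enthalpy, and entropy times minus the temperature. This reaction's barrier: 39.6 kcal/mol in electronic energy, 36.0 kcal/mol in free energy; the correction is -3.6 kcal/mol. One molecule keeps its translation and nearly all its rotation: the entropy term alone comes to -0.6 kcal/mol. Over 56 counted reactions of the class: a median of -4.3 kcal/mol, -4.9 kcal/mol to -3.9 kcal/mol for four in five; here it lies over that range. Taking 4.3 kcal/mol off the electronic barrier of each of these reactions gave the one in free energy to within 0.6 kcal/mol in at least four cases in five: the margin to keep. 39.6 kcal/mol less 4.3 kcal/mol leaves 35.3 kcal/mol; computed: 36.0 kcal/mol; the gap, 0.7 kcal/mol, lies outside the margin.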